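`CC(C)[N:4]=[N+:5]=[N-:2].c1coc([C:7]#[CH:9])n1`

Start with what is drawn on the two partners. The alkyne `[CH:9]#[C:7]c1ncco1` is the same in all four cases: C7 carries the oxazole ring, joined through the ring carbon that sits between the oxygen and the nitrogen, and C9 at the other end of the triple bond carries a hydrogen. The azide is the part that changes. Its three nitrogens run in a chain from N4 through N5 to N2. N5 bears the formal plus charge, N2 bears the formal minus charge, and N4 carries the carbon group.

The reaction as drawn for the isopropyl member is `CC(C)[N:4]=[N+:5]=[N-:2].c1coc([C:7]#[CH:9])n1>>CC(C)[n:4]1[n:5][n:2][c:7](-c2ncco2)[cH:9]1`. Two bonds form, N4-C9 and N2-C7. The chain of three nitrogens and the two alkyne carbons close up into a triazole. In the product, N4 still holds its carbon group, C7 still holds the oxazole and C9 still holds its hydrogen. The reacting atoms form a ring of five atoms at the transition state, and this goes for every member.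

Now the azides themselves, in turn. The isopropyl member is `CC(C)[N:4]=[N+:5]=[N-:2]`, the methoxymethyl member is `COC[N:4]=[N+:5]=[N-:2]`, the allyl member is `C=CC[N:4]=[N+:5]=[N-:2]` and the ethyl member is `CC[N:4]=[N+:5]=[N-:2]`. In each one the varied group is attached directly to N4, an atom that gains a new bond in this step. They sort into two groups as drawn. The isopropyl member branches at the carbon on N4, which holds two methyl groups and a hydrogen. The other three all have an unbranched methylene carbon on N4. What that methylene carries then differs: an oxygen in the methoxymethyl member, a carbon-carbon double bond in the allyl member and a methyl group in the ethyl member.

What would a chemist predict from these drawings alone? The forecaster reasoned that the oxazole ring would pull electron density out of the triple bond. It reasoned, mistakenly, that the azide would then benefit from being a better electron acceptor, whereas an electron-poor alkyne normally favours a better donor. Working from that mistaken premise, the forecaster argued that the oxygen in the methoxymethyl group would pull on the azide and that this small, flexible group should give the lowest barrier. The allyl group was thought to be weakly withdrawing and slim, and it should come next. The forecaster judged that the ethyl group would follow as a plain donating group of like size. The forecaster argued that the isopropyl group would give the highest barrier, because its two methyl groups would get in the way of C9 as it approached N4.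

Time to put energies on this. Throughout, energies are given in electronic energy at ωB97M-V/def2-TZVP//B3LYP-D3(BJ)/def2-SVP in the gas phase, unless something else is named, and a barrier is counted from the separated molecules. Now for the barriers themselves.

The blind forecast that the barriers would rise in the order the methoxymethyl member, the allyl member, the ethyl member and the isopropyl member stays open: the calculation does not settle it: in rising order of the barrier in electronic energy above the separated molecules at ωB97M-V/def2-TZVP//B3LYP-D3(BJ)/def2-SVP in the gas phase: the ethyl member, 18.2 kcal/mol, and the isopropyl member, 18.3 kcal/mol, and the methoxymethyl member, 18.3 kcal/mol, and the allyl member, 18.5 kcal/mol, about the same.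

Over the four members the calculation has a range of 0.3 kcal/mol between the lowest and the highest value of the barrier in electronic energy above the separated molecules at ωB97M-V/def2-TZVP//B3LYP-D3(BJ)/def2-SVP in the gas phase in the series. A second set of barriers gives a range of 0.2 kcal/mol between the lowest and the highest value of the barrier in electronic energy above the separated molecules at B3LYP-D3(BJ)/def2-SVP in the gas phase in the series.

Now the reaction energies. For the branched azide the calculation arrives at a reaction energy of -79.0 kcal/mol in electronic energy between the separate, relaxed molecules of the two sides at ωB97M-V/def2-TZVP//B3LYP-D3(BJ)/def2-SVP in the gas phase for the isopropyl member. Beside that stands a reaction energy of -78.1 kcal/mol in electronic energy between the separate, relaxed molecules of the two sides at ωB97M-V/def2-TZVP//B3LYP-D3(BJ)/def2-SVP in the gas phase for the methoxymethyl member. Next comes a reaction energy of -78.9 kcal/mol in electronic energy between the separate, relaxed molecules of the two sides at ωB97M-V/def2-TZVP//B3LYP-D3(BJ)/def2-SVP in the gas phase for the allyl member. Then there is a reaction energy of -79.4 kcal/mol in electronic energy between the separate, relaxed molecules of the two sides at ωB97M-V/def2-TZVP//B3LYP-D3(BJ)/def2-SVP in the gas phase for the ethyl member.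

What do the new bonds look like at the transition state? One definition is needed for that question: by bond order is meant the Wiberg bond order in the IAO basis, at B3LYP-D3(BJ)/def2-SVP. The transition state is early in all four members. On average the two forming bonds stand at 21% of their change in bond order at the transition state of the isopropyl member, and on average the two forming bonds stand at 21% of their change in bond order at the transition state of the ethyl member. For the two azides with a second functional group, on average the two forming bonds stand at 22% of their change in bond order at the transition state of the methoxymethyl member, and on average the two forming bonds stand at 21% of their change in bond order at the transition state of the allyl member. Taking the two new bonds one against the other, at the transition state of the methoxymethyl member, N4-C9 and N2-C7 are about equally far along. In the same way, at the transition state of the allyl member, N4-C9 and N2-C7 are about equally far along.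

A plain distance is worth a look too, the gap between the terminal nitrogen and the carbon that holds the oxazole. The optimised structures have N2-C7 measuring 2.31 Å at the transition state of the isopropyl member and N2-C7 measuring 2.30 Å at the transition state of the methoxymethyl member. The remaining two azides have N2-C7 measuring 2.30 Å at the transition state of the allyl member and N2-C7 measuring 2.31 Å at the transition state of the ethyl member.

The last quantity to ask about is how evenly the bonds change. The calculation has a synchronicity of 0.88 at the transition state of the isopropyl member and a synchronicity of 0.89 at the transition state of the methoxymethyl member. Beside these stand a synchronicity of 0.88 at the transition state of the allyl member and a synchronicity of 0.88 at the transition state of the ethyl member.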